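The groups at the reacting atoms can be read from the drawing of the step: `C[c:3]1[n:7][n:6][cH:2][n:8][n:9]1.CNC(=O)[CH:4]=[CH2:1]>>CNC(=O)[C@H:4]1[C@@H:2]2[N:6]=[N:7][C@@:3](C)([N:9]=[N:8]2)[CH2:1]1`. As drawn, from left to right, this step is a Diels-Alder reaction of an azine with an alkene or allene. The azine is a six-membered ring of four nitrogen atoms and two carbon atoms. Of those carbons, C3 carries a methyl group and C2 a hydrogen atom. Two nitrogen atoms separate C2 from C3 along either path round the ring, N6 and N7 on one path, N8 and N9 on the other. The alkene is an amide whose nitrogen bears a methyl group: C4 carries the carbonyl carbon of that amide and one hydrogen atom, and C1 is a methylene end. The product is a single bicyclic molecule with C2 and C3 as its bridgeheads, linked by three bridges of two atoms each: N6 and N7, N8 and N9, C4 and C1. Two bonds are new, C3-C1 and C2-C4. The drawing shows no bond broken outright. C1-C4 drops to a single bond. C3-N9 drops to a single bond, as do C3-N7, N8-C2 and N6-C2. N7-N6 rises to a double bond, and N9-N8 rises to a double bond. C2, C3 and C4 are each drawn with a defined configuration in the product. For both reaction energies the reactant side's energy is taken off the product side's: a difference between the separate, relaxed molecules of the two sides; throughout this class two molecules become one; a single level serves throughout, B3LYP-D3(BJ)/def2-SVP in the gas phase, for geometries and harmonic frequencies too. This step has an electronic reaction energy of -22.7 kcal/mol; with zero-point energy it stands at -18.0 kcal/mol: a correction of +4.7 kcal/mol. Joining two molecules into one turns part of their free motion into vibrations; each vibration holds zero-point energy even at absolute zero, and the product side carries more of that energy. Leaving the class aside and counting all 22,029 computed steps in which two molecules become one, none larger than 28 non-hydrogen atoms, the median of the corrections is +4.5 kcal/mol and four in five fall between +3.4 kcal/mol and +5.6 kcal/mol; where no class is known, add 4.5 kcal/mol to the electronic reaction energy and keep a margin of 1.1 kcal/mol. That count is mostly of cycloadditions, though, and a whole class of any kind can lie outside its margin. Set apart as this class, 586 counted steps show a median correction of +4.1 kcal/mol, with +3.6 kcal/mol to +4.6 kcal/mol for four in five; this step lies over that range. The reaction energy with zero-point energy of a further step of this class is estimated by its electronic reaction energy plus 4.1 kcal/mol, the margin being 0.5 kcal/mol, that range's farthest reach from its median; both margins are on the correction between the two kinds of energy, neither on the level's own error. This step by the coarser rule: -18.2 kcal/mol, against -18.0 kcal/mol from the calculation, a gap of 0.2 kcal/mol, inside that rule's margin of 1.1 kcal/mol. The class's rule, worked likewise: -22.7 kcal/mol plus 4.1 kcal/mol gives -18.6 kcal/mol, 0.6 kcal/mol from the computed -18.0 kcal/mol, outside the class's margin of 0.5 kcal/mol; the nearer estimate is the coarser one.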